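`C[S@@:3](=[O:6])[C:9]1(c2ccco2)CC[CH2:4]1`

A methyl group, the oxygen O6 and the ring carbon C9 sit on the sulfur S3 in the reaction `C[S@@:3](=[O:6])[C:9]1(c2ccco2)CC[CH2:4]1>>C[S:3][OH:6].c1coc([C:9]2=[CH:4]CC2)c1`. As drawn, from left to right, this step is a sulfoxide syn elimination.

What is the reactant? It is the sulfoxide `C[S@@:3](=[O:6])[C:9]1(c2ccco2)CC[CH2:4]1`, and its saturated carbon ring has four atoms. C9 carries the sulfinyl group and a furyl group and bears no hydrogen. Its ring neighbour C4 is a methylene carbon, and one of its two hydrogens is H4.

What stands on the product side? There are two molecules. One is methanesulfenic acid, `C[S:3][OH:6]`, in which S3 bears the methyl group and O6, and O6 bears the former H4. The other is the cyclobutene `[CH:4]1=[C:9](c2ccco2)CC1`, with the furyl group on C9.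

Which bonds are new and which are gone? H4-O6 is new, while H4-C4 and C9-S3 are gone: H4 passes from C4 to O6, and S3 leaves C9. C4-C9 rises to a double bond. The sulfur-oxygen bond is drawn double in the reactant and single in the product.

What sits at the new double bond? C9 carries the furyl group, and C4 bears one hydrogen.

Reaction energies are differences between the separate, relaxed molecules of the two sides; all energies are electronic energies in the gas phase; the two levels differ in how the energy is computed, not in the structures: the geometries are those of B3LYP-D3(BJ)/def2-SVP. From B3LYP/def2-SVP to B3LYP-D3(BJ)/def2-SVP this step's reaction energy goes from 5.2 kcal/mol to 14.9 kcal/mol: the reaction energy shifts by +9.7 kcal/mol. Within the class, over 121 counted steps, shifts run from +6.2 kcal/mol to +11.4 kcal/mol in eight cases of ten, with a median of +8.4 kcal/mol; this step is among those counted and lies inside that span. With a further step of this class in hand, add 8.4 kcal/mol to the value at B3LYP/def2-SVP, and the result estimates that step's reaction energy at B3LYP-D3(BJ)/def2-SVP, usually to within 3.0 kcal/mol, as far as that span reaches from the median; the margin tells how well the one level can stand in for the other in this class, not how accurate either is. Applied to this step, the rule turns 5.2 kcal/mol into 13.6 kcal/mol (plus 8.4 kcal/mol); the calculation at B3LYP-D3(BJ)/def2-SVP has 14.9 kcal/mol, a gap of 1.3 kcal/mol, inside the margin; without the median shift the two values lie 9.7 kcal/mol apart.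

How often such an estimate holds was counted on some computed cases of the class; for further cases it may hold less often.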